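The first thought on seeing the structures goes to what they show, `c1(ccc(C)cc1)/[C:1]([O:2][CH2:5][CH:8]=[CH2:7])=[CH:4]\[C@@H]1c2cc(ccc2OC(=C1C#N)N)Cl>>c1c2c(OC(N)=C([C@@H]2[C@H:4]([C:1](c2ccc(cc2)C)=[O:2])[CH2:7][CH:8]=[CH2:5])C#N)ccc1Cl`. This is the Claisen rearrangement of an allyl enol ether. The forecaster thought of one concerted shift, with O2 becoming the ketone oxygen on C1. As drawn, C5-O2 breaks and C7-C4 forms. C1-C4 drops to a single bond and O2-C1 becomes double, while C7-C8 becomes a single bond and C8-C5 becomes a double bond.

The forecaster expected an asynchronous transition state, with bond breaking ahead of bond making. It reasoned that the forming C7-C4 bond should remain longer than the breaking C5-O2 bond. The forecaster pictured an allyl fragment paired with an enolate-like fragment. It reasoned that the aryl group on C1 would conjugate with the developing carbonyl. The forecaster argued that this should stabilise the oxygen-bearing fragment. It expected a lower barrier than for the unsubstituted parent. The transition state should also be somewhat looser and earlier in carbon-carbon bond formation. The forecaster expected the methyl-bearing ring to add a small further push. It thought that the ring substituent on C4 would hinder the approach of C7 and keep the forming bond long. The forecaster judged that this substituent would have two opposing effects on the barrier, with a net effect that should be small. It reasoned that a saturated ring carbon between the cyano-bearing unit and C4 would leave that unit offering little electronic help. The forecaster reasoned from the barrier of the simple parent. It concluded that aryl assistance and some cost at C4 should leave the barrier below that value.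

OrbMol v2 (a neural network potential) yielded both energies and geometries. Gas-phase electronic energy is meant, measured from the starting minimum. The calculation assigns the step a 30.1 kcal/mol barrier. The blind guess of 27.0 kcal/mol for the barrier was 3.1 kcal/mol too low. The same step carries a -19.1 kcal/mol reaction energy from start to end of the path. One initial conformer stands behind the barrier.

Next come the bonds themselves. GFN2-xTB supplied the bond orders, of Wiberg's kind. The carbon-oxygen bond that breaks shows a bond order of 0.43 for C5-O2 at the saddle point, and the new carbon-carbon bond shows a bond order of 0.34 for C7-C4. Around C1 the saddle point has a bond order of 1.41 for C1-C4 and a bond order of 1.37 for O2-C1. Around C8 the same structure has a bond order of 1.39 for C8-C5 and a bond order of 1.53 for C7-C8.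

Distances complete the comparison of the pictures. The reactant has C5-O2 at 1.44 Å at the reactant end, and the computed saddle point shows a C5-O2 distance of 1.91 Å at the transition state. Concerning the breaking bond, the forecast of 2.00 Å for C5-O2 ended up 0.09 Å too long. The product has C7-C4 of length 1.54 Å at the path's product end, and the saddle point has C7-C4 at 2.23 Å at the saddle. The forecast of 2.36 Å for C7-C4 came out 0.13 Å too long. The potential was fitted to ωB97M-V in def2-TZVPD. To match DFT on like steps, the energy of the saddle point was lowered by three tenths of a kcal/mol.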